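What sits on or next to the reacting atoms in `C[C:8](C)=[C:2]=O.FC[C:3]#[CH:7]>>C[C:8]1(C)[C:2](=O)[CH:7]=[C:3]1CF`?

The step drawn here, read from left to right, is a [2+2] cycloaddition of a ketene with an alkyne to a cyclobutenone.

In the ketene `C[C:8](C)=[C:2]=O`, C8 carries two methyl groups and is doubly bonded to C2, which is doubly bonded to oxygen. In the alkyne `[CH:7]#[C:3]CF`, C7 is the terminal carbon and carries one hydrogen, while C3 carries a fluoromethyl group.

Which atoms do the new bonds join? C8-C3 forms between the carbon with the two methyl groups and the carbon with the fluoromethyl group. C2-C7 forms between the carbon with the oxygen and the carbon with the hydrogen.

What becomes of the old bonds? C8-C2 drops to a single bond. C7-C3, triple in the alkyne, is a double bond in `CC1(C)C(=O)C=C1CF`.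

What ring does the product hold? C8, C2, C7 and C3 make up a four-membered ring.

No structure was relaxed in a solvent model: each such model acts on the gas-phase geometries as they are; the level is B3LYP-D3(BJ)/def2-SVP throughout, and the kind of energy is electronic; a barrier is counted from the separated molecules. This step's barrier is 20.2 kcal/mol in the gas phase and 18.2 kcal/mol in a conductor-like polarizable continuum model of acetonitrile, and the shift is -2.0 kcal/mol. Across the 80 steps counted in this class, the shift of the barrier has -1.7 kcal/mol as its median and -3.2 kcal/mol to -0.4 kcal/mol as the span of eight in ten; this step belongs to those counted and lies within that span. As for a further step of this class, take 1.7 kcal/mol off its barrier in the gas phase to estimate the one in the conductor-like model of acetonitrile, in most cases within 1.5 kcal/mol (so far does the span reach from its median); the margin takes up the spread of the shift: how near a continuum model comes to a real solvent is another matter; more than half of the median shift is margin here (1.5 kcal/mol of 1.7 kcal/mol): the direction carries to a further step, the size much less so. Worked through for this step, 20.2 kcal/mol less 1.7 kcal/mol equals 18.5 kcal/mol; computed in the conductor-like model of acetonitrile, the barrier is 18.2 kcal/mol, so that 0.3 kcal/mol lies between the two, inside the margin; without the 1.7 kcal/mol of the rule the gap is 2.0 kcal/mol.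

How often such an estimate holds was counted on some computed cases of the class; for further cases it may hold less often.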